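How high is the barrier of this step, when one saddle point can be quoted as several different numbers?

Good question, so let us take it slowly and begin with the drawing. The reactant `C[C@H:6]1[CH:5]=[C:9](C=O)[CH2:3][C:7]1=[O:2]` has a five-membered ring. C7 is the ring carbonyl carbon and carries O2. Its two ring neighbours are C6, which bears a methyl group, and C3, a plain methylene. The ring double bond is C5-C9, and C9 bears a formyl group. Two bonds break, C6-C7 and C3-C7, and C7 leaves with O2 as carbon monoxide. C6-C5 rises to a double bond, C9-C3 rises to a double bond, and C5-C9 drops to a single bond, which leaves the diene `C=C(C=O)/C=C/C`.

The step drawn here, read from left to right, is a cheletropic loss of carbon monoxide from a cyclic ketone to a diene.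

The forecaster reasoned that breaking two carbon-carbon sigma bonds would be costly, with only pi bonds and the carbon-oxygen triple bond formed in return. It expected the methyl and formyl groups to bring the barrier down a little by stabilizing partial radical character at C3 and C6. It thought that the stability of carbon monoxide and the new conjugation would fall short of repaying the two lost bonds, so the step should end uphill in electronic energy.

Now for numbers, and the convention comes first: barriers are counted from the reactant at its lowest located minimum; unless something else is named they are given in electronic energy, in the gas phase, at ωB97M-V/def2-TZVP//B3LYP-D3(BJ)/def2-SVP. We begin with the bare electronic energy, where the calculation finds a 52.9 kcal/mol barrier in electronic energy above the reactant at its lowest located minimum at ωB97M-V/def2-TZVP//B3LYP-D3(BJ)/def2-SVP in the gas phase.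

The blind forecast of 47.0 kcal/mol for the barrier in electronic energy above the reactant at its lowest located minimum at ωB97M-V/def2-TZVP//B3LYP-D3(BJ)/def2-SVP in the gas phase lies 5.9 kcal/mol under the calculated value.

Next we walk through the kinds of energy, one at a time. With zero-point energy included, the step carries a 50.2 kcal/mol barrier in electronic energy with zero-point energy above the reactant at its lowest located minimum at ωB97M-V/def2-TZVP//B3LYP-D3(BJ)/def2-SVP in the gas phase. The enthalpy version of the climb is a 50.8 kcal/mol barrier in enthalpy above the reactant at its lowest located minimum at ωB97M-V/def2-TZVP//B3LYP-D3(BJ)/def2-SVP in the gas phase. Free energy brings a 49.3 kcal/mol barrier in free energy (harmonic, 1 atm) above the reactant at its lowest located minimum at ωB97M-V/def2-TZVP//B3LYP-D3(BJ)/def2-SVP in the gas phase. A different treatment of the low modes yields a 49.6 kcal/mol barrier in free energy (low modes after Grimme, 1 atm) above the reactant at its lowest located minimum at ωB97M-V/def2-TZVP//B3LYP-D3(BJ)/def2-SVP in the gas phase.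

The standard state of a free energy says at what reference concentration each species is counted, a fixed pressure for a gas and a fixed molarity for a dissolved species. Switching the standard state, the step shows a 49.3 kcal/mol barrier in free energy (harmonic, 1 M) above the reactant at its lowest located minimum at ωB97M-V/def2-TZVP//B3LYP-D3(BJ)/def2-SVP in the gas phase, and beside it a 49.6 kcal/mol barrier in free energy (low modes after Grimme, 1 M) above the reactant at its lowest located minimum at ωB97M-V/def2-TZVP//B3LYP-D3(BJ)/def2-SVP in the gas phase.

One choice remains, the starting point of the count. The path has a minimum of its own at the reactant end, and counting from there the step has a 50.2 kcal/mol barrier in electronic energy above the minimum at the reactant end of the path at ωB97M-V/def2-TZVP//B3LYP-D3(BJ)/def2-SVP in the gas phase.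

The other end of the step shows a reaction energy of 24.5 kcal/mol in electronic energy between the separate, relaxed molecules of the two sides at ωB97M-V/def2-TZVP//B3LYP-D3(BJ)/def2-SVP in the gas phase.

The blind forecast of 12.0 kcal/mol for the reaction energy in electronic energy between the separate, relaxed molecules of the two sides at ωB97M-V/def2-TZVP//B3LYP-D3(BJ)/def2-SVP in the gas phase lies 12.5 kcal/mol under the calculated value.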